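`CCC[CH2:7][OH:1].FC[CH:4]=[O:8]`

What sits on the reacting atoms? C7 carries a propyl chain, the hydrogen H7 and the hydroxyl oxygen O1, and O1 bears H1. C4 is a carbonyl carbon, double-bonded to O8, and it carries a fluoromethyl group.

The reaction as drawn is `CCC[CH2:7][OH:1].FC[CH:4]=[O:8]>>CCC[CH:7]=[O:1].FC[CH2:4][OH:8]`.

As drawn, from left to right, this step is an uncatalysed transfer of two hydrogens from an alcohol to a carbonyl group.

Which bonds are involved? H7 leaves C7 for C4, and H1 leaves O1 for O8. H7-C7 and O1-H1 break; H7-C4 and H1-O8 form. C7-O1 rises to a double bond, and C4-O8 drops to a single bond.

What might one expect from these structures alone? The forecaster expected both transfers to run through one transition state. The forecaster thought that the two motions would be coupled without being synchronous. The forecaster reasoned that H1 would have a short way to travel between the two oxygens. The forecaster inferred that O1-H1 would change before H1-O8. A shift of H1 first and of H7 later should give a path in two stages. The forecaster judged the overall reaction close to thermoneutral, so the transition state should stand central on the path. The forecaster reasoned that no catalyst would polarize the carbonyl group, and it guessed a barrier on those grounds.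

Now the path itself, from the reactant end. Energies are given in electronic energy at B3LYP-D3(BJ)/def2-SVP in the gas phase and a barrier is counted from the complex of the two partners, unless something else is named. Throughout, bond orders are Wiberg bond orders in the IAO basis.

Take H7 between C7 and C4, and H1 between O1 and O8: the point at 25% of the stretch of the path in which the bonds change has an electronic energy at B3LYP-D3(BJ)/def2-SVP in the gas phase of 14.9 kcal/mol above the complex of the two partners, with 1.67 Å for H7-C4 (bond order 0.12), 1.52 Å for H1-O8 (0.15), 1.12 Å for H7-C7 (0.81), 0.99 Å for O1-H1 (0.73).

Where does the transition state lie? The transition state is reached at 47% of the stretch of the path in which the bonds change. The blind forecast that the transition state would be central holds: at the transition state the four forming and breaking bonds stand, on average, at 49% of their change in bond order; under 40% counts as early and over 60% as late, so it is central; the per cent of the stretch measures something else, the place on the way.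

How high does the path go? The calculation gives a 31.5 kcal/mol barrier at ωB97M-V/def2-TZVP//B3LYP-D3(BJ)/def2-SVP in the gas phase, in electronic energy, above the complex of the two partners. Beside it stands a 25.6 kcal/mol barrier at B3LYP-D3(BJ)/def2-SVP in the gas phase, in electronic energy, above the complex of the two partners. The blind forecast of 32.0 kcal/mol for the barrier in electronic energy above the complex of the two partners at B3LYP-D3(BJ)/def2-SVP in the gas phase lies 6.4 kcal/mol over the calculated value.

Do the bonds change together or one after the other? Along the path H7-C7 and O1-H1 change together. For the two bonds to H1, O1-H1 reaches half of its change at 48% of the stretch of the path in which the bonds change, and H1-O8 reaches half of its change at 48% of that stretch. On the sequence: the blind forecast that O1-H1 would change before H1-O8 along the path stays open: the calculation does not settle it. As for the shape of the path, the forecast that the path would run in two stages does not hold: the path runs in one stage.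

Back to H7 and H1 and the four bonds around them: the point at 100% of the stretch of the path in which the bonds change has an electronic energy at B3LYP-D3(BJ)/def2-SVP in the gas phase of 4.7 kcal/mol above the complex of the two partners, with 1.11 Å for H7-C4 (bond order 0.90), 0.98 Å for H1-O8 (0.78), 2.01 Å for H7-C7 (0.04), 1.69 Å for O1-H1 (0.09).

The path goes on beyond the point at 100% of that stretch: the energy there is still 7.8 kcal/mol above the minimum at the product end of the path. The step comes to a reaction energy of -3.1 kcal/mol at B3LYP-D3(BJ)/def2-SVP in the gas phase, in electronic energy, between the minima at the two ends of the path.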